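`CN(C)C(=O)[C@@]1(C)C[C@:8]2(C)[N:3]=[N:6][C@H:2]1[N:5]=[N:1]2`

A methyl group on C8 and a hydrogen on C2 are all that the two bridgehead carbons carry beyond their ring bonds in the reaction `CN(C)C(=O)[C@@]1(C)C[C@:8]2(C)[N:3]=[N:6][C@H:2]1[N:5]=[N:1]2>>CN(C)C(=O)[C@@]1(C)C[C:8](C)=[N:3][N:6]=[CH:2]1.[N:5]#[N:1]`. As drawn, from left to right, this step is a retro-Diels-Alder loss of dinitrogen from the bicyclic adduct of an azine and an alkene.

How is the reactant built? It is a bicycle with C8 and C2 as its bridgeheads, and three bridges of two atoms each link them. In one bridge, N3 stands on C8 and N6 on C2, with a double bond between the two nitrogens. In the second, N1 stands on C8 and N5 on C2, again with a double bond between the two nitrogens. The third bridge is made of carbon.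

What stands next to the bridgeheads in that carbon bridge? From C8 it runs through a methylene group to a quaternary carbon that is bonded to C2. This quaternary carbon bears a methyl group and the dimethylamide group, attached through its carbonyl carbon. The dimethylamide group is bonded to neither C8 nor C2, and no bond of the carbon bridge stands among those that change.

Which bonds change? Two bonds break, C8-N1 and N5-C2, and these are the two links that tie the N1-N5 bridge to the bridgeheads. N1-N5 becomes the triple bond of dinitrogen. No bond forms between atoms that were apart in the reactant. In the same step, C8-N3 rises to a double bond, C2-N6 rises to a double bond, and N6-N3 drops to a single bond.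

What is new in the larger product? A single six-membered ring remains, with the two former bridgeheads, the carbon bridge and the nitrogen pair N3 and N6 in it. C8 now bears its methyl group and the methylene group, and C2 keeps its hydrogen. Of the three carbons drawn with a defined configuration in the reactant, the quaternary carbon alone is drawn so in this product.

Counted from the reactant at its lowest located minimum; in this class one molecule passes through the saddle point; all at B3LYP-D3(BJ)/def2-SVP, geometries and harmonic frequencies too, as an ideal gas at 298.15 K and 1 atm. A Gibbs free energy of activation adds to the electronic barrier the changes in zero-point energy, thermal enthalpy and, times minus the temperature, entropy. This reaction's barrier: 9.6 kcal/mol in electronic energy, 7.3 kcal/mol in free energy; the correction is -2.3 kcal/mol. The entropy term alone comes to -0.7 kcal/mol: a single molecule keeps its translation and nearly all its rotation on the way to the saddle point. Four in five of 214 counted reactions of the class show a correction from -2.4 kcal/mol to -1.9 kcal/mol, median -2.2 kcal/mol; here it lies inside that range. Among these reactions a correction of -2.2 kcal/mol brought the electronic barrier to the one in free energy, within a margin of 0.3 kcal/mol, in at least four cases in five. 9.6 kcal/mol less 2.2 kcal/mol leaves 7.4 kcal/mol; computed: 7.3 kcal/mol; the gap, 0.1 kcal/mol, lies inside the margin.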